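The question is which bonds are new and which are gone when the two molecules of `O=[C:2]=[C:8](F)F.CC(C)(C)[C:5]#[CH:9]>>CC(C)(C)[C:5]1=[CH:9][C:2](=O)[C:8]1(F)F` become one. Two fluorine atoms sit on C8 of the ketene `O=[C:2]=[C:8](F)F`, and C2, the neighbour of C8, carries the oxygen; the alkyne `[CH:9]#[C:5]C(C)(C)C` has a tert-butyl group on C5 and a hydrogen on C9. The step drawn here, read from left to right, is a [2+2] cycloaddition of a ketene with an alkyne to a cyclobutenone. The product side holds one molecule, `CC(C)(C)[C:5]1=[CH:9][C:2](=O)[C:8]1(F)F`, with a four-membered carbon ring made of C2, C8, C5 and C9. The two carbons of the ketene differ, and so do the two ends of the alkyne, so the drawing has to say which atom meets which. Two bonds form, and each joins one reactant to the other: C8-C5 links the carbon bearing the fluorine atoms to the alkyne carbon bearing the tert-butyl group, and C2-C9 links the carbon bearing the oxygen to the alkyne carbon bearing the hydrogen. No bond breaks as drawn. C8-C2, double in the ketene, drops to a single bond, and C9-C5, triple in the alkyne, stands as a double bond in the product. C8 is the one saturated atom of the ring.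

Energies, geometries and harmonic frequencies alike come from B3LYP-D3(BJ)/def2-SVP, gas phase; both reaction energies are differences between the separate, relaxed molecules of the two sides, product side less reactant side; throughout this class two molecules become one. This step has an electronic reaction energy of -76.2 kcal/mol; with zero-point energy it stands at -71.9 kcal/mol: a correction of +4.3 kcal/mol. Zero-point energy is what vibrations hold even at absolute zero; one molecule made from two has more vibrations than the two had together. Across all classes, over 22,029 computed steps in which two molecules become one (none larger than 28 non-hydrogen atoms), the median of the corrections is +4.5 kcal/mol and four in five fall between +3.4 kcal/mol and +5.6 kcal/mol; without a class to go by, the estimate is the electronic reaction energy plus 4.5 kcal/mol, give or take 1.1 kcal/mol. That margin comes from the classes counted, most of them cycloadditions, and holds less often outside them. Within the class, over 76 counted steps, the correction has its median at +4.0 kcal/mol; +3.5 kcal/mol to +5.2 kcal/mol holds four of five; the step told here stands inside that range. The reaction energy with zero-point energy of a further step of this class is estimated by its electronic reaction energy plus 4.0 kcal/mol, the margin being 1.2 kcal/mol, that range's farthest reach from its median; both margins are on the correction between the two kinds of energy, neither on the level's own error. Here the rule by the count of molecules yields -71.7 kcal/mol and the calculation -71.9 kcal/mol: a gap of 0.2 kcal/mol, inside that rule's margin of 1.1 kcal/mol. With the class known, -76.2 kcal/mol plus 4.0 kcal/mol comes to -72.2 kcal/mol, which leaves 0.3 kcal/mol to the computed -71.9 kcal/mol, inside the class's margin of 1.2 kcal/mol; on this step the rule by the count of molecules is the closer of the two.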